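`C/[N:8]=[C:6](\c1ccccn1)[O:4][c:7]1ccccc1`

Question: which bonds does the step below make and lose, and what figure and margin belong to it?

Answer: a phenyl ring is bonded through its ring carbon C7 to O4, a methyl group stands on N8, and a pyridine ring is joined to C6 through the ring carbon next to its ring nitrogen, as in `C/[N:8]=[C:6](\c1ccccn1)[O:4][c:7]1ccccc1>>C[N:8]([C:6](c1ccccn1)=[O:4])[c:7]1ccccc1`.

The step drawn here, read from left to right, is a Chapman rearrangement.

The molecule on the left, `C/[N:8]=[C:6](/[O:4][c:7]1ccccc1)c1ccccn1`, is an aryl imidate. The molecule on the right, `C[N:8]([C:6](=[O:4])c1ccccn1)[c:7]1ccccc1`, is a tertiary amide built from the same atoms with a different connection between them, and neither structure bears a formal charge. In the imidate the atoms C7, O4, C6 and N8 form an unbranched chain in that sequence, and the new bond joins the two ends of this chain: C7-N8 forms, tying the phenyl ring carbon to the imine nitrogen. At the same ring carbon, C7-O4 breaks. One bond forms and one breaks, and C7 is the atom common to both. Inside the chain the drawing changes as well: O4-C6 rises to a double bond, which is the carbonyl group of the amide, and C6-N8 drops to a single bond, which is the amide bond. O4 has two bonds to carbon on the left and is a terminal carbonyl oxygen on the right. N8 has two carbon neighbours on the left and three on the right.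

For both reaction energies the reactant side's energy is taken off the product side's: a difference between the reactant and the product, each at its lowest located minimum; a single level serves throughout, B3LYP-D3(BJ)/def2-SVP in the gas phase, for geometries and harmonic frequencies too; throughout this class one molecule becomes another; 298.15 K, every species an ideal gas at 1 atm. The correction of this step is +1.5 kcal/mol: its reaction energy is -21.3 kcal/mol in electronic energy and -19.8 kcal/mol in free energy. By itself the entropy term is +0.9 kcal/mol: no molecule is gained or lost, so little free motion is traded for vibration or back; the remaining +0.6 kcal/mol of the correction comes from zero-point energy and thermal enthalpy. Class aside, over 14,077 computed steps in which one molecule becomes another, none larger than 26 non-hydrogen atoms, the correction has a median of 0.0 kcal/mol, and four in five lie between -1.7 kcal/mol and +2.8 kcal/mol; a step of an unknown class can go by its electronic reaction energy alone, give or take 2.8 kcal/mol. For the 151 steps counted in this class alone the correction has a median of +1.0 kcal/mol and spans +0.4 kcal/mol to +1.9 kcal/mol in four cases of five; this step's own correction lies inside that range. On a further step of the class the estimate of the reaction energy in free energy is its electronic reaction energy plus 1.0 kcal/mol, give or take 0.9 kcal/mol, that range's farthest reach from its median; neither margin says how accurate a reaction energy is at this level: each measures the spread of the correction. Worked on this step, the rule by the count of molecules keeps -21.3 kcal/mol; computed: -19.8 kcal/mol; 1.5 kcal/mol apart, inside the count's margin of 2.8 kcal/mol. With the class's median instead, -21.3 kcal/mol plus 1.0 kcal/mol makes -20.3 kcal/mol, 0.5 kcal/mol away from the computed -19.8 kcal/mol, inside the class's margin of 0.9 kcal/mol; here the class's rule comes nearer.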